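Start with the drawing: `Cl[C:3]1=[CH:2]C[CH:4]=[CH:8]1.c1coc([CH:1]=[O:7])n1>>Cl[C:3]1=[CH:8][C@H:4]2C[C@@H:2]1[O:7][C@H:1]2c1ncco1`. On the five-membered ring, C3 carries the chlorine and stands next to C2, one end of the diene. C4 is the other end, and a methylene links C2 and C4. On the aldehyde, C1 carries an oxazole ring and is double-bonded to O7. As drawn, from left to right, this step is a hetero-Diels-Alder reaction of a diene with a heterodienophile. Two bonds form, C4-C1 and C2-O7. C8-C3 rises to a double bond. C4-C8 drops to a single bond, C3-C2 drops to a single bond, and C1-O7 drops to a single bond. The chlorine stays on C3. The transition state is endo, and its reacting atoms form a ring of six atoms.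

The forecaster reasoned that the oxazole ring would pull density from the carbonyl and make the aldehyde a better acceptor. The forecaster judged the chlorine mildly helpful. The forecaster argued that a carbonyl partner would be harder than an alkene because a strong carbonyl pi bond would be traded for a carbon-oxygen single bond. A very reactive ring diene should make up part of that cost. It expected an exothermic step that would stay short of an all-carbon cycloaddition of the same diene. The forecaster reasoned that the conjugation of the oxazole ring with the carbonyl would be lost.

So how high is the saddle point? The level is ωB97M-V/def2-TZVP//B3LYP-D3(BJ)/def2-SVP in the gas phase, the energies are given in electronic energy and a barrier is counted from the separated molecules, unless something else is named. The calculation finds a barrier that comes to 18.1 kcal/mol above the separated molecules, in electronic energy at ωB97M-V/def2-TZVP//B3LYP-D3(BJ)/def2-SVP in the gas phase. The blind forecast of 23.0 kcal/mol for the barrier in electronic energy above the separated molecules at ωB97M-V/def2-TZVP//B3LYP-D3(BJ)/def2-SVP in the gas phase was 4.9 kcal/mol too high.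

Now the kinds of energy, one rung at a time, starting from that bare electronic number. Zero-point energy comes in with a barrier that comes to 20.0 kcal/mol above the separated molecules, in electronic energy with zero-point energy at ωB97M-V/def2-TZVP//B3LYP-D3(BJ)/def2-SVP in the gas phase. The enthalpy of activation is the heat needed, at constant pressure, to bring the starting molecules to the transition state. For it there is a barrier that comes to 19.3 kcal/mol above the separated molecules, in enthalpy at ωB97M-V/def2-TZVP//B3LYP-D3(BJ)/def2-SVP in the gas phase. Free energy then brings a barrier that comes to 33.1 kcal/mol above the separated molecules, in free energy (harmonic, 1 atm) at ωB97M-V/def2-TZVP//B3LYP-D3(BJ)/def2-SVP in the gas phase. The low modes after Grimme bring a barrier that comes to 33.9 kcal/mol above the separated molecules, in free energy (low modes after Grimme, 1 atm) at ωB97M-V/def2-TZVP//B3LYP-D3(BJ)/def2-SVP in the gas phase. Changing the standard state brings a barrier that comes to 31.2 kcal/mol above the separated molecules, in free energy (harmonic, 1 M) at ωB97M-V/def2-TZVP//B3LYP-D3(BJ)/def2-SVP in the gas phase. With both changes in place, there is a barrier that comes to 32.0 kcal/mol above the separated molecules, in free energy (low modes after Grimme, 1 M) at ωB97M-V/def2-TZVP//B3LYP-D3(BJ)/def2-SVP in the gas phase.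

Next question: from where is the count made? The two partners also form a complex, a minimum of its own at the reactant end of the path. That complex gives a barrier that comes to 24.5 kcal/mol above the complex of the two partners, in electronic energy at ωB97M-V/def2-TZVP//B3LYP-D3(BJ)/def2-SVP in the gas phase. Its free-energy counterpart is a barrier that comes to 27.8 kcal/mol above the complex of the two partners, in free energy (harmonic, 1 atm) at ωB97M-V/def2-TZVP//B3LYP-D3(BJ)/def2-SVP in the gas phase. Counted from the complex of the two partners the barrier in electronic energy at B3LYP-D3(BJ)/def2-SVP in the gas phase is 9.0 kcal/mol higher than counted from the separated molecules. Keep basis-set superposition in mind: with a double-zeta basis, partners that sit close use each other's basis functions, so the complex and the saddle point both come out a few kcal/mol too low relative to the separated molecules.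

Where does the step lead? The path closes with a reaction energy of -6.4 kcal/mol between the minima at the two ends of the path, in electronic energy at ωB97M-V/def2-TZVP//B3LYP-D3(BJ)/def2-SVP in the gas phase. The geometry level shows a reaction energy of -0.2 kcal/mol between the minima at the two ends of the path, in electronic energy at B3LYP-D3(BJ)/def2-SVP in the gas phase. The two sides show a reaction energy of -12.8 kcal/mol between the separate, relaxed molecules of the two sides, in electronic energy at ωB97M-V/def2-TZVP//B3LYP-D3(BJ)/def2-SVP in the gas phase. The blind forecast of -13.0 kcal/mol for the reaction energy in electronic energy between the separate, relaxed molecules of the two sides at ωB97M-V/def2-TZVP//B3LYP-D3(BJ)/def2-SVP in the gas phase was 0.2 kcal/mol too low, which counts as a hit.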